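How far have two new ring bonds come at the transition state when a three-atom chain closes onto a carbonyl group? The reaction as drawn is `C[C:3]#[N+:7][S-:5].C[C:6](c1cccs1)=[O:2]>>C[C:3]1=[N:7][S:5][C@:6](C)(c2cccs2)[O:2]1`. The step drawn here, read from left to right, is a 1,3-dipolar cycloaddition of a nitrile sulfide to a carbonyl group. Partner A is `C[C:3]#[N+:7][S-:5]`, which bears C3, S5 and N7, and partner B is `C[C:6](=[O:2])c1cccs1`, which bears O2 and C6.

In partner A, C3 carries a methyl group and is triple-bonded to N7, which bears the formal positive charge; S5, attached to N7, bears the formal negative charge. In partner B, C6 carries a methyl group and a thiophene ring and is double-bonded to O2. The new bonds are C3-O2 and S5-C6. The product holds a five-membered ring with oxygen, nitrogen and sulfur in it. C3-N7 is drawn triple on the left and double on the right, and O2-C6 drops to a single bond. Does one new bond run ahead of the other at the saddle point, and which partner gives electrons to the other?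

The charges are IAO charges and the bond orders are of Wiberg's kind, in the IAO basis, at B3LYP-D3(BJ)/def2-SVP. The optimised saddle point has C3-O2 at 1.89 Å and S5-C6 at 2.65 Å at the transition state. Its bond orders include C3-O2 with a bond order of 0.36 and S5-C6 with a bond order of 0.30. Among the drawn multiple bonds, the same structure has C3-N7 with a bond order of 2.20 and O2-C6 with a bond order of 1.44. How far has each new bond travelled? C3-O2 has covered 35% of the way to its product bond order, and S5-C6 has covered 34% of the way to its product bond order. C3-O2 and S5-C6 are about equally far along at the transition state. This is an early transition state, and the path runs in one stage.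

Now the direction of electron flow. The frontier orbitals of the separated partners offer one comparison: the gap from the HOMO of partner B to the LUMO of partner A at B3LYP-D3(BJ)/def2-SVP, 6.7 eV, is larger than the gap from the HOMO of partner A to the LUMO of partner B at B3LYP-D3(BJ)/def2-SVP, 3.9 eV. At the saddle point itself, partner A has given up 0.10 e of charge at the transition state, and partner B has taken up 0.10 e of charge at the transition state.

The energies come next. Unless something else is named, barriers are counted from the complex of the two partners and given in enthalpy, in the gas phase, at ωB97M-V/def2-TZVP//B3LYP-D3(BJ)/def2-SVP. What does it cost to bend each partner into its shape at the saddle point? The electronic distortion energy of partner B at B3LYP-D3(BJ)/def2-SVP in the gas phase, 6.8 kcal/mol, is smaller than that of partner A, 20.2 kcal/mol. Set beside these costs is an electronic interaction energy of -23.0 kcal/mol between the two distorted partners at the transition state at B3LYP-D3(BJ)/def2-SVP in the gas phase.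

How high is the step, then? The calculation gives a barrier of 15.7 kcal/mol at ωB97M-V/def2-TZVP//B3LYP-D3(BJ)/def2-SVP in the gas phase, in enthalpy, above the complex of the two partners. And where does the path end, once the ring has closed? The step comes out with a reaction energy of -23.6 kcal/mol at ωB97M-V/def2-TZVP//B3LYP-D3(BJ)/def2-SVP in the gas phase, in enthalpy, between the minima at the two ends of the path.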